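`CC(=O)[C:1]1=[C:2](Cl)[C:4](=[O:3])[C:8](=[O:9])[O:5]1`

O5-C8 and C8-C4 are the two bonds to ask about in `CC(=O)[C:1]1=[C:2](Cl)[C:4](=[O:3])[C:8](=[O:9])[O:5]1>>CC(=O)[C:1]([C:2](Cl)=[C:4]=[O:3])=[O:5].[C-:8]#[O+:9]`.

As drawn, from left to right, this step is a loss of carbon monoxide from a furan-2,3-dione to an alpha-oxoketene.

What does the reactant look like? `CC(=O)[C:1]1=[C:2](Cl)[C:4](=[O:3])[C:8](=[O:9])[O:5]1` is a five-membered ring of four carbons and one oxygen. Going round it, the atoms are C1, C2, C4, C8 and O5, and O5 closes the ring back to C1. C1 and C2 share the one carbon-carbon double bond of the ring. C4 and C8 are neighbouring carbonyl carbons, C4 with O3 and C8 with O9.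

What has to be broken? Two bonds break, O5-C8 and C8-C4, and both end at C8. With these two gone, C8 keeps O9 as its one partner, and the pair leaves as a separate molecule, `[C-]#[O+]`.

What has to be made? The drawn reaction joins no two atoms that were apart in the reactant. The change lies in bonds already present. O5-C1 rises to a double bond. C2-C1 drops to a single bond. C4-C2 rises to a double bond. C4-O3 is drawn double on both sides. C8-O9 is drawn double in the reactant and triple in the product, where C8 carries a formal negative charge and O9 a formal positive one.

What sits on the reacting atoms? C1 bears an acetyl group, whose carbonyl carbon is bound directly to C1 and stands outside the ring. C2 bears a chlorine atom. C4 and C8 carry nothing beyond their carbonyl oxygens and their ring neighbours. The acetyl group is drawn alike on both sides of the arrow.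

What is the organic product? `CC(=O)[C:1](=[O:5])[C:2](Cl)=[C:4]=[O:3]` is an open chain. C1 is now a ketone carbon with O5 as its carbonyl oxygen, and it stands between the acetyl group and C2. C2 keeps its chlorine atom and is doubly bound to C4, and C4 is doubly bound to O3, which makes the ketene end of the chain. Two carbonyl groups stand side by side in this chain, that of the acetyl group and that of C1 with O5.

A bond's progress is the share made of its change in Wiberg bond order from end to end of the path; the energies, electronic, in the gas phase, at B3LYP-D3(BJ)/def2-SVP, count from the minimum at the reactant end of the path.

The barrier comes to 31.5 kcal/mol, the reaction energy to +22.9 kcal/mol.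

The saddle point in numbers: O5-C8 2.13 Å (bond order 0.21) and C8-C4 2.07 Å (bond order 0.36).

At the saddle point the two breaking bonds have come 69% of their way on the mean; its class, 158 steps computed alike, has a median of 69%, with eight of ten from 65% to 74%: this step lies inside that span.

Of these steps the half with a reaction energy of +18.8 kcal/mol or under has its saddle points at a median of 67%, the other half at 72%: in this class the bonds have come less far at the saddle points of the less uphill steps; this step is of the more uphill half.

Three classes, computed alike and ordered by their median reaction energies, each with that median and, behind it, the median of how far the bonds have come at its saddle points: a 1,3-dipolar cycloaddition of a sulfine (a thiocarbonyl oxide) to an alkyne, 405 steps: -57.5 kcal/mol, 30%; a hetero-Diels-Alder reaction of a heterodiene with an alkene, 165 steps: -29.0 kcal/mol, 35%; this step's class, 158 steps: +18.8 kcal/mol, 69%.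

In 78 of every 100 steps of this step's class the bond that stands in O5-C8's place is further along at the saddle point than the one in C8-C4's, in 0 the other way round; in 22 the two are level or no call can be made; in this step O5-C8 is the further along.

Within 5 points of the median of this step's class: there lie eight of ten or more of its steps, and so much a next step of the class has to allow for; less far the less uphill that next step is. At the more reliable ωB97M-V/def2-TZVP the median reaction energy for the 1,3-dipolar cycloaddition of a sulfine to an alkyne would be about -50 kcal/mol in place of -57.5 kcal/mol.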